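On seeing `[C@H](c1c(Cl)ccc(c1Cl)F)(Oc1cc2c(c(cnc2cc1)/[CH:1]=[CH:2]/C(=O)O)C(F)F)C.[CH:7]1=[CH:5]C[CH:3]=[CH:8]1>>OC([C@@H:2]1[C@@H:5]2C[C@@H:3]([CH:8]=[CH:7]2)[C@H:1]1c1cnc2ccc(O[C@@H](C)c3c(c(F)ccc3Cl)Cl)cc2c1C(F)F)=O`, the forecaster thought first of the acid group on the alkene. The forecaster saw the structures, the bonds that change, the method and the questions, and no number. It reasoned that the acid should lower the acceptor orbital of the alkene and should put the larger orbital coefficient on C1. That alone would make C1-C3 the shorter of the two new bonds at the transition state. The forecaster thought that the electron-poor quinoline ring on C1 would add some further activation. It argued that the same ring might pull the other way, favouring a benzylic centre at C1 and earlier bonding at C2. The forecaster reasoned that the difluoromethyl group and a ring hydrogen should twist the ring out of the alkene plane. That twist should weaken the conjugation, and the forecaster concluded that the polarisation from the acid would dominate. The forecaster expected the sheer size of the group at C1 to counteract this to a degree, so the two lengths should differ moderately.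

For the barrier, the forecaster reasoned from two sides. It expected this alkene to be less reactive than a simple acrylate, because the extra substituent should cost energy and part of the conjugation with the aryl ring should go. Against that, the forecaster expected the large aromatic system to gain attractive dispersion contact with the diene at the saddle point. It reasoned that an electronic energy would carry no entropic penalty. The forecaster concluded by naming one figure for the barrier and one for each new bond.

Back to the drawn structures. C2 carries the acid group and C1 the ring system. C1-C3 and C2-C5 form. C1-C2 becomes single, C3-C8 and C7-C5 drop to single bonds, and C8-C7 rises to a double bond. Read left to right, the step is a Diels-Alder reaction. A neural network potential named OrbMol v2 supplied both energies and geometries. The potential was fitted to ωB97M-V/def2-TZVPD. A small network taught on similar steps at the potential's target DFT level corrected geometries and energies alike. Gas-phase electronic energy is meant, counted from the separated molecules.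

The computation finds an 11.7 kcal/mol barrier. The blind forecast of 14.0 kcal/mol for the barrier was 2.3 kcal/mol too high. Next comes a reaction energy of -27.3 kcal/mol between the separated, relaxed molecules of the two sides. The path began from one starting conformer.

The saddle point itself deserves a closer look. Bond orders (Wiberg) and charges were computed with GFN2-xTB. The two new bonds show C1-C3 with a bond order of 0.33 in the transition structure and C2-C5 with a bond order of 0.32. The alkene bond shows C1-C2 with a bond order of 1.41. Across the diene carbons stand C3-C8 with a bond order of 1.44, C8-C7 with a bond order of 1.42 and C7-C5 with a bond order of 1.45. Between the two molecules, the substrate has taken up electron density at the saddle point and the cyclopentadiene has given up electron density at the saddle point.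

Lengths come last. For scale, the finished bonds show C1-C3 at 1.57 Å at the product end of the path and C2-C5 at 1.57 Å in the path's last minimum. Set beside those stands C1-C3 at 2.19 Å at the saddle. The guess of 2.19 Å for C1-C3 came out right to the printed digit. The other new bond shows C2-C5 at 2.20 Å in the transition structure. The guess of 2.31 Å for C2-C5 came out 0.11 Å too long. The carbonyl group on the alkene lies away from the diene (exo), and the other approach is not told here.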